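I start with the ring at the saddle point of `C[CH:6]=O.C[C:9](O)=[C:3](C)C>>C[C:6](=O)[C:9](C)(O)[CH:3](C)C`: four reacting atoms, C6, H6, C3 and C9. I walk round it atom by atom. On the left of the arrow, H6 is bonded to C6, the carbonyl carbon of the aldehyde `C[CH:6]=O`. C9 and C3 are the two carbons of the double bond in the enol `C[C:3](C)=[C:9](C)O`. C9 bears the hydroxyl group and one methyl group. C3 bears two methyl groups. On the right, in `C[C:6](=O)[C:9](C)(O)[CH:3](C)C`, the former H6 is bonded to C3 and C6 is bonded to C9. So I can write the changes down. C6-H6 breaks. C3-H6 forms. C9-C6 forms. C9-C3 drops to a single bond. The hydroxyl group stays on C9, and the carbonyl oxygen stays on C6.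

Now the energy. The saddle point and the minima on both sides were optimised at B3LYP-D3(BJ)/def2-SVP, in gas phase. Every other level is a single point on those geometries. How high is this saddle point? Which way does each other level shift the number, and by how much? I settle the convention now. Unless something else is named, an energy here is an electronic energy at B3LYP-D3(BJ)/def2-SVP in the gas phase, and a barrier is counted from the separated molecules.

I take the shifts one at a time, and I begin with the level that keeps the basis set. Set against B3LYP-D3(BJ)/def2-SVP, B3LYP/def2-SVP//B3LYP-D3(BJ)/def2-SVP raises the barrier, counted from the separated molecules, by 7.5 kcal/mol, both in electronic energy in the gas phase. Next I change the basis set and keep the new one for both remaining levels. Set against B3LYP-D3(BJ)/def2-SVP, M06-2X/def2-TZVP//B3LYP-D3(BJ)/def2-SVP raises the barrier, counted from the separated molecules, by 3.7 kcal/mol, both in electronic energy in the gas phase. One level remains. Set against B3LYP-D3(BJ)/def2-SVP, ωB97M-V/def2-TZVP//B3LYP-D3(BJ)/def2-SVP raises the barrier, counted from the separated molecules, by 2.8 kcal/mol, both in electronic energy in the gas phase.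

Those are differences, and I still owe the barriers themselves. I begin at the level of the geometries, which comes to a 36.3 kcal/mol barrier in electronic energy above the separated molecules at B3LYP-D3(BJ)/def2-SVP in the gas phase. I keep the same order for the rest. The first single point comes to a 43.8 kcal/mol barrier in electronic energy above the separated molecules at B3LYP/def2-SVP//B3LYP-D3(BJ)/def2-SVP in the gas phase. The second stands at a 40.0 kcal/mol barrier in electronic energy above the separated molecules at M06-2X/def2-TZVP//B3LYP-D3(BJ)/def2-SVP in the gas phase. I finish with the third, and I write down a 39.1 kcal/mol barrier in electronic energy above the separated molecules at ωB97M-V/def2-TZVP//B3LYP-D3(BJ)/def2-SVP in the gas phase.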